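`c1c(-c2nc[c:1]([NH:7][C:2](=[O:4])[CH2:6][CH:3](C)C)cc2)ccc(NC(CC(C)C)=O)c1`

The part that moves is the bond C2-N7, which ties the carbonyl carbon of an amide to the nitrogen on a pyridine ring: `c1c(-c2nc[c:1]([NH:7][C:2](=[O:4])[CH2:6][CH:3](C)C)cc2)ccc(NC(CC(C)C)=O)c1`. The step is a turn about the bond from carbon to nitrogen in an N-aryl amide. On the acyl side, C2 leads through the methylene C6 to C3, which bears two methyl groups. A carbon beside the ring nitrogen bears a phenyl ring, which carries a second amide. The side of O4 is held by C1 in the form it leaves and by H7 in the form it reaches. A neural network potential named OrbMol v2 gave coordinates and energies.

A blind forecast came first, made from the drawing, the kind of step and a note on the starting form, with no number in hand. The forecaster placed ring carbon C1 on the side of O4, the usual arrangement for a secondary anilide, with the ring lying almost in the amide plane and H7 facing the branched chain at C6. It judged that the end form, with H7 beside O4, forced the ring toward C6 and out of the amide plane, losing some conjugation and adding strain, and it put that form moderately above the start, though the branch at C3 could swing away. It reasoned that turning about C2-N7 broke the donation of the nitrogen lone pair into the carbonyl, a costly loss in an ordinary secondary alkyl amide. It then reduced that cost, as the electron-poor pyridine ring already shared the lone pair at the start and took it up fully at the transition state. It expected the axis to stretch almost to a single bond there, with the nitrogen partly pyramidal.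

Gas-phase electronic energy is meant, measured from the first minimum. The computation finds a 15.6 kcal/mol barrier. The barrier rests on a single initial conformer. The step ends 1.7 kcal/mol above its start, leaving 13.9 kcal/mol for the reverse step. For the barrier the forecast stood at 17.0 kcal/mol, 1.4 kcal/mol too high. For end minus start the guess came to 3.0 kcal/mol, 1.3 kcal/mol too high.

C2-N7 is 1.37 Å in the form it leaves, 1.46 Å at the transition state and 1.37 Å in the form it reaches. For the axis at the saddle point the guess stood at 1.43 Å, 0.03 Å too short. At the saddle point the torsion angle O4-C2-N7-H7 comes to 67°; it is about 180° in the form it leaves and about 0° in the form it reaches. The torsion angle O4-C2-N7-C1 is about 5° in the form it leaves, -62° at the saddle and about -175° in the form it reaches. At the transition state C1 and H7 straddle the carbonyl plane and lean toward O4. At the transition state the sum of the three bond angles at N7 comes to about 340°; it is 360° in the form it leaves and 360° in the form it reaches. Just one of the two paths over the top was followed. C2-O4 is 1.21 Å in the form it leaves, 1.20 Å at the saddle point and 1.22 Å in the form it reaches. C2-C6 passes from 1.52 Å through 1.50 Å in the transition structure to 1.52 Å. The group joined through C1-N7 turns as well. The group joined through C2-C6 turns as well. The dihedral angle N7-C2-C6-C3 moves from about 125° in the form it leaves to 176° in the transition structure and to about 155° in the form it reaches. OrbMol v2 imitates ωB97M-V in def2-TZVPD.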